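`CC[C:1]#[N+:9][N-:2]C.C[C:8]#[C:6]Br`

Look first at what stays the same in both reactions. The partner `C[C:8]#[C:6]Br` is one and the same molecule, with a methyl group on C8 and bromine on C6. The other reactant keeps its chain of C1, N9 and N2, with a formal plus charge on N9, a formal minus charge on N2 and a methyl group on N2. In both reactions C1-C8 and N2-C6 form, and the reacting atoms close a ring of five atoms.

What differs, then? One group, the one on C1: ethyl in `CC[C:1]#[N+:9][N-:2]C`, trifluoromethyl in `C[N-:2][N+:9]#[C:1]C(F)(F)F`. You can see at once where it sits: on an atom that gains a bond in this very step. That leaves you three questions. What happens to the barrier? Does the swap show up at C1-C8 alone, or at N2-C6 as well? And what charge sits on the reacting atoms?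

A word on the energies: energies are given in electronic energy at ωB97M-V/def2-TZVP//B3LYP-D3(BJ)/def2-SVP in the gas phase, unless something else is named, and a barrier is counted from the complex of the two partners. How high is the step, then? In the calculation, from the trifluoromethyl member to the ethyl member the barrier in electronic energy above the complex of the two partners at ωB97M-V/def2-TZVP//B3LYP-D3(BJ)/def2-SVP in the gas phase goes down by 1.3 kcal/mol, from 13.2 kcal/mol to 11.9 kcal/mol.

Now you turn to each transition state, and you need a second convention: by bond order is meant the Wiberg bond order in the IAO basis, by charge the IAO charge, at B3LYP-D3(BJ)/def2-SVP. Begin with C1-C8, the new bond at the atom that carries the change. How long is it in each member? C1-C8 at the transition state of the trifluoromethyl member, 2.38 Å, is shorter than that bond at the transition state of the ethyl member, 2.43 Å. Then take the other new bond, N2-C6, along with C6 itself. What do you find there? The two members are about the same in the N2-C6 distance and the charge on C6, all at the transition state. Now put the two new bonds of one member side by side. How evenly do they come on? C1-C8 and N2-C6 are about equally far along at the transition state of the trifluoromethyl member, and at the transition state of the ethyl member, C1-C8 and N2-C6 are about equally far along. Where along the path do these saddle points stand? The transition state is early in both members. And where does each path end? With the ring closed, the calculation finds that the reaction energy in electronic energy between the minima at the two ends of the path at ωB97M-V/def2-TZVP//B3LYP-D3(BJ)/def2-SVP in the gas phase for the ethyl member, -112.5 kcal/mol, is higher than that for the trifluoromethyl member, -117.1 kcal/mol.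

Now go round the reacting atoms for charge. What sits on C1, the atom with the group? The charge on C1 at the transition state of the trifluoromethyl member, -0.08 e, is more negative than that at the transition state of the ethyl member, 0.01 e. Move to C8, the atom that C1 is bonding to: what do you read there? The charge on C8 at the transition state of the trifluoromethyl member, -0.04 e, is more positive than that at the transition state of the ethyl member, -0.07 e. And on N2, at the other new bond? The charge on N2 at the transition state of the trifluoromethyl member, -0.15 e, is more positive than that at the transition state of the ethyl member, -0.21 e. Does the charge on N2 go along with the barrier in this pair?

In this pair the lower barrier in electronic energy above the complex of the two partners at ωB97M-V/def2-TZVP//B3LYP-D3(BJ)/def2-SVP in the gas phase goes with the more negative charge on N2 at the transition state.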